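`C[C:5]#[N+:4][S-:9].C[C:2](C)=[N:8]C(F)(F)F`

None has to be broken, and two have to be made, C5-C2 and S9-N8, in the reaction `C[C:5]#[N+:4][S-:9].C[C:2](C)=[N:8]C(F)(F)F>>C[C:5]1=[N:4][S:9][N:8](C(F)(F)F)[C:2]1(C)C`. As drawn, from left to right, this step is a 1,3-dipolar cycloaddition of a nitrile sulfide to an imine. This way round is computed here as a rival to the other one; whether partners of these two kinds take it in an experiment is not said here.

In the nitrile sulfide `C[C:5]#[N+:4][S-:9]`, C5 bears a methyl group and is joined by a triple bond to N4. N4 carries the formal positive charge and is joined to S9, which carries the formal negative charge. In the imine `C[C:2](C)=[N:8]C(F)(F)F`, C2 bears two methyl groups and is joined by a double bond to N8, and N8 bears the trifluoromethyl group. The carbon end of the dipole, C5, has to bond to C2, and the sulfur end, S9, has to bond to N8. The product `C[C:5]1=[N:4][S:9][N:8](C(F)(F)F)[C:2]1(C)C` holds a five-membered ring and is drawn with no formal charges. In that ring, S9 stands between N4 and N8, and C2 is joined to three carbon atoms and to N8. C2-N8 drops to a single bond, and C5-N4 is drawn as a double bond in the ring. Each carbon atom of the new C5-C2 link keeps its methyl groups.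

Energies and bond orders are needed from here on. For the energies, the level is B3LYP-D3(BJ)/def2-SVP in the gas phase and the energies are given in electronic energy, unless something else is named; a barrier is counted from the complex of the two partners. For the bonds, the charges are IAO charges and the bond orders are of Wiberg's kind, in the IAO basis.

How long are C5-C2 and S9-N8 at a point on the way to the transition state, and what is the energy there? At 24% of the stretch of the path in which the bonds change the electronic energy at B3LYP-D3(BJ)/def2-SVP in the gas phase is 22.6 kcal/mol above the complex of the two partners, with C5-C2 at 2.32 Å (bond order 0.17), S9-N8 at 2.65 Å (0.13). Where does the transition state lie? The transition state comes at 39% of the stretch of the path in which the bonds change. How high does it stand? The step carries a barrier in electronic energy above the complex of the two partners at B3LYP-D3(BJ)/def2-SVP in the gas phase that comes to 25.3 kcal/mol. Beside it stands a barrier in electronic energy above the complex of the two partners at ωB97M-V/def2-TZVP//B3LYP-D3(BJ)/def2-SVP in the gas phase that comes to 28.5 kcal/mol. How far have the bond changes come at the transition state? Judged by how far the bond changes have come at the transition state, 36% on average (under 40% early, over 60% late), the transition state is early; the per cent of the stretch says where it lies on the way, which is another measure. The path runs in one stage.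

The atoms to look at past the transition state are again C5, C2, S9 and N8, the four that carry the new bonds of the ring. How long are C5-C2 and S9-N8 at a point close to the end of the stretch, and what is the energy there? At 97% of the stretch of the path in which the bonds change the electronic energy at B3LYP-D3(BJ)/def2-SVP in the gas phase is 3.6 kcal/mol below the complex of the two partners, with C5-C2 at 1.55 Å (bond order 0.94), S9-N8 at 1.98 Å (0.80). The point at 97% of that stretch is not the path's end: its energy stands 7.5 kcal/mol above the minimum at the product end of the path. The step as a whole has a reaction energy of -11.1 kcal/mol in electronic energy between the minima at the two ends of the path at B3LYP-D3(BJ)/def2-SVP in the gas phase. On the same geometries the more reliable ωB97M-V/def2-TZVP gives this step a reaction energy of -21.8 kcal/mol.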